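`CC[C:7](/[CH:2]=[N:6]/c1ccc([N+](=O)[O-])cc1)=[N+:9]=[N-:4]`

Study notes on one ring closure, for later.

Start with the drawing. C7 carries an ethyl group and the diazo unit, with N9 bonded to C7 and N4 at the open end of the chain. C2 is a CH that joins C7 to the imine nitrogen N6. N6 carries a phenyl ring with a nitro group on the position opposite. The whole step as drawn: `CC[C:7](/[CH:2]=[N:6]/c1ccc([N+](=O)[O-])cc1)=[N+:9]=[N-:4]>>CC[c:7]1[cH:2][n:6](-c2ccc([N+](=O)[O-])cc2)[n:4][n:9]1`. The step drawn here, read from left to right, is a ring closure of an alpha-diazoimine to a 1,2,3-triazole. As drawn, N6-N4 is the new bond and no bond breaks. The product holds a five-membered ring of three nitrogens and two carbons.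

Now what the structures alone suggested to a blind forecaster. The forecaster pictured the N6 lone pair swinging onto N4. The forecaster reasoned that the chain would already hold all the electrons needed. The forecaster expected such a closure to be easy because the transition structure would be cyclic. The forecaster thought the nitro group would pull electron density out of the N6 lone pair, and it reasoned that this would make N6 a poorer nucleophile toward N4. The barrier should then be real but stay below anything that needs a bond to break. The forecaster reasoned that a diazo unit would be high in energy. Converting it into an aromatic triazole should therefore release energy, and the nitro group should temper that only slightly.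

To put numbers on this, the level is ωB97M-V/def2-TZVP//B3LYP-D3(BJ)/def2-SVP in the gas phase, the energies are given in electronic energy and a barrier is counted from the minimum at the reactant end of the path, unless something else is named. The calculation gives a barrier that comes to 9.4 kcal/mol in electronic energy above the minimum at the reactant end of the path at ωB97M-V/def2-TZVP//B3LYP-D3(BJ)/def2-SVP in the gas phase. The blind forecast of 13.0 kcal/mol for the barrier in electronic energy above the minimum at the reactant end of the path at ωB97M-V/def2-TZVP//B3LYP-D3(BJ)/def2-SVP in the gas phase came out 3.6 kcal/mol too high.

That is the bare electronic figure, so I go through the other kinds of energy in turn. Zero-point energy comes first and gives a barrier that comes to 9.1 kcal/mol in electronic energy with zero-point energy above the minimum at the reactant end of the path at ωB97M-V/def2-TZVP//B3LYP-D3(BJ)/def2-SVP in the gas phase. Enthalpy comes next, with a barrier that comes to 8.5 kcal/mol in enthalpy above the minimum at the reactant end of the path at ωB97M-V/def2-TZVP//B3LYP-D3(BJ)/def2-SVP in the gas phase.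

Reminder to self: the free energy of activation is the difference in free energy between the saddle point and the starting minimum, at a chosen temperature and standard state.

The harmonic treatment yields a barrier that comes to 9.7 kcal/mol in free energy (harmonic, 1 atm) above the minimum at the reactant end of the path at ωB97M-V/def2-TZVP//B3LYP-D3(BJ)/def2-SVP in the gas phase. Handling the low modes separately yields a barrier that comes to 9.6 kcal/mol in free energy (low modes after Grimme, 1 atm) above the minimum at the reactant end of the path at ωB97M-V/def2-TZVP//B3LYP-D3(BJ)/def2-SVP in the gas phase. The standard state is the last thing to vary, with a barrier that comes to 9.7 kcal/mol in free energy (harmonic, 1 M) above the minimum at the reactant end of the path at ωB97M-V/def2-TZVP//B3LYP-D3(BJ)/def2-SVP in the gas phase and a barrier that comes to 9.6 kcal/mol in free energy (low modes after Grimme, 1 M) above the minimum at the reactant end of the path at ωB97M-V/def2-TZVP//B3LYP-D3(BJ)/def2-SVP in the gas phase.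

Now for where the step leads. The calculation also holds a -18.3 kcal/mol reaction energy in electronic energy between the minima at the two ends of the path at B3LYP-D3(BJ)/def2-SVP in the gas phase. The step ends on a -23.4 kcal/mol reaction energy in electronic energy between the minima at the two ends of the path at ωB97M-V/def2-TZVP//B3LYP-D3(BJ)/def2-SVP in the gas phase. The blind forecast of -29.0 kcal/mol for the reaction energy in electronic energy between the minima at the two ends of the path at ωB97M-V/def2-TZVP//B3LYP-D3(BJ)/def2-SVP in the gas phase came out 5.6 kcal/mol too low.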